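What the forecaster could see was a pair of drawn structures, the list of bonds that change, and the method and medium that the energies refer to. What stayed hidden was every computed number: all energies, all distances, all charges. The two starting molecules are `C/[CH:8]=[CH:9]/N` and `C[CH:1]=[O:7]`, and the product is the oxetane `C[C@@H:8]1[O:7][C@H:1](C)[C@H:9]1N`, a ring of four atoms as drawn. To fix the names, partner A is `C/[CH:8]=[CH:9]/N`, which bears C8 and C9, and partner B is `C[CH:1]=[O:7]`, which bears C1 and O7. Reading the drawings, C1-C9 forms and O7-C8 forms, and these two new bonds join the carbon-carbon double bond to the carbonyl group. The amino group stands on C9, one methyl group on C8 and another on C1.

From this the forecaster reasoned toward a barrier, two distances and a position for the saddle point. It reasoned that a thermal closure of a four-membered ring could not go evenly on both sides, and that the two new bonds should therefore be unequal at the top of the path. The forecaster pictured C9 as the attacking carbon, pushed by the nitrogen lone pair (a mistake, since that lone pair makes C8, not C9, the nucleophilic carbon of the enamine), and it expected C1 to be the carbon that receives the attack. Positive character was expected to gather at C8 and negative character at O7, and the oxygen was then expected to swing onto C8 to finish the ring. In the forecaster's view the amino group and the methyl group on C8 would both steady the positive side (mistakenly for the amino group, which stands on C9 and is no longer conjugated with C8 once C9 has bonded to C1), while the methyl group on C1 was thought to take some edge off the carbonyl carbon. The forecaster argued that a gas-phase path would have nothing around it to steady separated charges, so it expected the climb to cost something for that. For the distances it expected the carbon-carbon contact to be the tighter of the two and the oxygen-carbon contact to be the more open one. The forecaster judged that the double bonds would be only partly disturbed at that point, and that the cost of the small ring would not yet be paid, so it guessed a central transition state.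

Now to the calculation, starting with the geometry. At the saddle point the reacting atoms C1, O7, C8 and C9 form a ring of four atoms, and the path runs in one stage. The optimised structure has C1-C9 measuring 1.87 Å at the transition state. On that carbon-carbon distance, the forecast of 2.02 Å for C1-C9 came out 0.15 Å too long, which counts as a hit. The other closing contact is O7-C8 measuring 2.13 Å. The forecast of 2.50 Å for O7-C8 came out 0.37 Å too long. For reference, the finished ring shows C1-C9 measuring 1.55 Å at the product end of the path and O7-C8 measuring 1.44 Å.

Distances are one way to look at the bonds; bond orders are the other. A word on definitions is needed here: by bond order is meant the Wiberg bond order in the IAO basis, by charge the IAO charge, at B3LYP-D3(BJ)/def2-SVP. In these terms C1-C9 stands at 54% of its change in bond order at the transition state, and O7-C8 stands at 32% of its change in bond order. The average is stated directly: the two forming bonds have made 43% of their change in bond order on average. The two original double bonds appear as C9-C8 with a bond order of 1.22 and C1-O7 with a bond order of 1.26. Where the saddle point lies along the path is the next question, and the blind forecast that the transition state would be central holds: the saddle point is central.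

What remains is the height of the climb. The convention comes before the number: barriers are counted from the complex of the two partners; unless something else is named they are given in electronic energy, in the gas phase, at ωB97M-V/def2-TZVP//B3LYP-D3(BJ)/def2-SVP. One view splits the climb from the separated molecules into parts, and there the 14.0 kcal/mol of electronic energy to distort partner A, the 22.4 kcal/mol of electronic energy to distort partner B and the electronic interaction energy of 20.8 kcal/mol between them add up to the barrier of 57.2 kcal/mol in electronic energy above the separated molecules at B3LYP-D3(BJ)/def2-SVP in the gas phase. From the complex, the two partners face a 60.6 kcal/mol barrier in electronic energy above the complex of the two partners at ωB97M-V/def2-TZVP//B3LYP-D3(BJ)/def2-SVP in the gas phase. Against that figure, the blind forecast of 28.0 kcal/mol for the barrier in electronic energy above the complex of the two partners at ωB97M-V/def2-TZVP//B3LYP-D3(BJ)/def2-SVP in the gas phase came out 32.6 kcal/mol too low.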